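Before any barrier is quoted for this step, what do the drawn structures themselves tell? The furan `CO[c:8]1[cH:7][cH:1][cH:3]o1` carries a methoxy group on C8, next to the ring oxygen, while C3 on the other side of that oxygen bears only hydrogen. C7 and C1 are the two remaining ring carbons. The aldehyde `[O:6]=[CH:9]C1CC1` has a cyclopropyl ring on its carbonyl carbon C9, and O6 is the carbonyl oxygen. In the product `CO[C@@:8]12[CH:7]=[CH:1][C@@H:3]([O:6][C@H:9]1C1CC1)O2` C8 is joined to C9 and C3 to O6. Two bonds form: C8-C9 forms and C3-O6 forms. C7-C1 rises to a double bond, C8-C7 drops to a single bond, C1-C3 drops to a single bond, and C9-O6 drops to a single bond. The whole step, with labels, is `CO[c:8]1o[cH:3][cH:1][cH:7]1.C1CC1[CH:9]=[O:6]>>CO[C@@:8]12O[C@@H:3]([CH:1]=[CH:7]1)[O:6][C@H:9]2C1CC1`. At the saddle point the reacting atoms form a ring of six atoms, and the approach is endo.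

Where do the geometries come from? The saddle point and the minima on both sides were optimised at B3LYP-D3(BJ)/def2-SVP in the gas phase; every other level is a single point on those structures.

What has to be fixed before an energy means anything? The convention: barriers are counted from the separated molecules; unless something else is named they are given in electronic energy, in the gas phase, at B3LYP-D3(BJ)/def2-SVP.

How much does the number depend on the level that is named with it? Two questions are open: what does the change to B3LYP/6-31G(d) do to the barrier, and what does the change to M06-2X/6-311+G(d,p) do to it?

For the former, set against B3LYP-D3(BJ)/def2-SVP, B3LYP/6-31G(d)//B3LYP-D3(BJ)/def2-SVP raises the barrier, counted from the separated molecules, by 6.5 kcal/mol, both in electronic energy in the gas phase. For the latter, set against B3LYP-D3(BJ)/def2-SVP, M06-2X/6-311+G(d,p)//B3LYP-D3(BJ)/def2-SVP raises the barrier, counted from the separated molecules, by 1.7 kcal/mol, both in electronic energy in the gas phase.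

How high, then, is the barrier itself under each name? In the calculation, the barrier in electronic energy above the separated molecules in the gas phase, always with the saddle point and the minima on both sides as optimised at B3LYP-D3(BJ)/def2-SVP, comes to 26.8 kcal/mol at B3LYP-D3(BJ)/def2-SVP, 33.3 kcal/mol at B3LYP/6-31G(d) and 28.5 kcal/mol at M06-2X/6-311+G(d,p).

And what separates the two sides of the step? With the geometry's own level the computation yields a reaction energy in electronic energy between the separate, relaxed molecules of the two sides at B3LYP-D3(BJ)/def2-SVP in the gas phase that comes to 6.1 kcal/mol. Next stands a reaction energy in electronic energy between the separate, relaxed molecules of the two sides at B3LYP/6-31G(d)//B3LYP-D3(BJ)/def2-SVP in the gas phase that comes to 12.0 kcal/mol. The third entry is a reaction energy in electronic energy between the separate, relaxed molecules of the two sides at M06-2X/6-311+G(d,p)//B3LYP-D3(BJ)/def2-SVP in the gas phase that comes to 2.1 kcal/mol.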